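What happens to the bonds in `C[C:8]1=[C:7](C#N)[C@@:2]2(Cl)[CH:6]=[CH:10][C@@H:9]1[CH2:1][CH2:4]2>>C[c:8]1[cH:9][cH:10][cH:6][c:2](Cl)[c:7]1C#N.[CH2:1]=[CH2:4]`, and what does the calculation give for this step?

C2-C4 and C9-C1 have to break, and C1-C4 rises to a double bond. As drawn, from left to right, this step is a retro-Diels-Alder loss of an alkene from a bicyclooctadiene to an arene. The reactant, `C[C:8]1=[C:7](C#N)[C@@:2]2(Cl)[CH:6]=[CH:10][C@@H:9]1[CH2:1][CH2:4]2`, is a bicycle with two bridgehead carbons, C2 and C9, and three bridges of two carbons between them: C7 and C8, drawn with a double bond; C6 and C10, also drawn with a double bond; and the saturated pair C1 and C4. The bridgehead C2 carries chlorine, and the bridgehead C9 carries a hydrogen. C7, next to C2, bears the cyano group, and C8, next to C9, bears a methyl group. C1 and C4 are methylene carbons, with C1 bonded to C9 and C4 bonded to C2. The product side has two molecules. One is `C[c:8]1[cH:9][cH:10][cH:6][c:2](Cl)[c:7]1C#N`, a benzene ring made of C2, C7, C8, C9, C10 and C6, with the cyano group between the chlorine and the methyl group. The other is `[CH2:1]=[CH2:4]`, ethene, made of C1 and C4. In the new ring, C2-C6, C2-C7, C10-C9 and C9-C8 gain double-bond character, and C6-C10 and C8-C7, drawn double in the reactant, are now ring bonds of the arene.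

Each reaction energy is taken between the separate, relaxed molecules of the two sides; one set of geometries, optimised at B3LYP-D3(BJ)/def2-SVP, serves both levels; the energies are electronic, in the gas phase. This step's reaction energy is 2.1 kcal/mol at M06-2X/def2-TZVP and 5.7 kcal/mol at ωB97M-V/def2-TZVP, a shift of +3.6 kcal/mol. Among the 174 steps counted for this class, the median shift is +3.3 kcal/mol, with eight of ten between +2.9 kcal/mol and +3.8 kcal/mol; this step is among those counted and lies inside that span. On a further step of the class, the estimate of the reaction energy at ωB97M-V/def2-TZVP is the value at M06-2X/def2-TZVP plus 3.3 kcal/mol, allowing 0.5 kcal/mol, as far as that span reaches from the median; what the margin covers is the shift's spread among the counted steps, not the error of either level. For this step the rule yields 2.1 kcal/mol plus 3.3 kcal/mol, that is 5.4 kcal/mol, against 5.7 kcal/mol at ωB97M-V/def2-TZVP; the difference, 0.3 kcal/mol, is inside the margin; the rule aside, 3.6 kcal/mol separates the value at M06-2X/def2-TZVP from the value at ωB97M-V/def2-TZVP.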